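How high is the barrier for the cleavage of `CCC[C@@H:3]1[CH2:2][CH2:4][C:6]1=O` into `C=CCCC` and `C=C=O`, and how does that figure depend on the way it is quoted?

C6 carries the carbonyl oxygen and C3 carries the propyl group, while C2 and C4 are methylene carbons. The drawn ring has four atoms. C6 is bonded to C3 and C4, and C2 links C3 to C4. Two bonds break, C4-C2 and C3-C6. C2-C3 rises to a double bond in the alkene, and C4-C6 rises to a double bond in the ketene.

The forecaster reasoned that opening the four-membered ring should release energy. It reasoned that two carbon-carbon single bonds would give way to two pi bonds, one of them in a relatively high-energy ketene. The forecaster concluded that the fragmentation would be clearly uphill. For the barrier, the forecaster expected the ring opening and the carbonyl group to help, and the alkyl group on C3 should help a little more.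

The energies now need a common footing. Energies are given in electronic energy at ωB97M-V/def2-TZVP//B3LYP-D3(BJ)/def2-SVP in the gas phase, unless something else is named, and a barrier is counted from the reactant at its lowest located minimum. For the saddle point between the ring and the two fragments, the calculation arrives at a 56.9 kcal/mol barrier in electronic energy above the reactant at its lowest located minimum at ωB97M-V/def2-TZVP//B3LYP-D3(BJ)/def2-SVP in the gas phase. The blind forecast of 51.0 kcal/mol for the barrier in electronic energy above the reactant at its lowest located minimum at ωB97M-V/def2-TZVP//B3LYP-D3(BJ)/def2-SVP in the gas phase came out 5.9 kcal/mol too low. For the two separated fragments there is a reaction energy in electronic energy between the separate, relaxed molecules of the two sides at ωB97M-V/def2-TZVP//B3LYP-D3(BJ)/def2-SVP in the gas phase that comes to 27.0 kcal/mol. Concerning that end point, the blind forecast of 27.0 kcal/mol for the reaction energy in electronic energy between the separate, relaxed molecules of the two sides at ωB97M-V/def2-TZVP//B3LYP-D3(BJ)/def2-SVP in the gas phase came out exactly right, which counts as a hit.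

All of this was bare electronic energy, and the same saddle point also carries a number for each other kind of energy. The first move brings a 54.4 kcal/mol barrier in electronic energy with zero-point energy above the reactant at its lowest located minimum at ωB97M-V/def2-TZVP//B3LYP-D3(BJ)/def2-SVP in the gas phase. Next comes a 54.6 kcal/mol barrier in enthalpy above the reactant at its lowest located minimum at ωB97M-V/def2-TZVP//B3LYP-D3(BJ)/def2-SVP in the gas phase. The free energy of activation is the free energy of the saddle point minus that of the reactant, the quantity that enters a rate expression. It enters here as a 54.4 kcal/mol barrier in free energy (harmonic, 1 atm) above the reactant at its lowest located minimum at ωB97M-V/def2-TZVP//B3LYP-D3(BJ)/def2-SVP in the gas phase, and the treatment of the low modes turns this into a 54.3 kcal/mol barrier in free energy (low modes after Grimme, 1 atm) above the reactant at its lowest located minimum at ωB97M-V/def2-TZVP//B3LYP-D3(BJ)/def2-SVP in the gas phase. A change of standard state brings a 54.4 kcal/mol barrier in free energy (harmonic, 1 M) above the reactant at its lowest located minimum at ωB97M-V/def2-TZVP//B3LYP-D3(BJ)/def2-SVP in the gas phase and a 54.3 kcal/mol barrier in free energy (low modes after Grimme, 1 M) above the reactant at its lowest located minimum at ωB97M-V/def2-TZVP//B3LYP-D3(BJ)/def2-SVP in the gas phase. The same passage can be followed at the level of the geometry. Going from electronic energy to free energy (harmonic, 1 atm) at B3LYP-D3(BJ)/def2-SVP in the gas phase lowers the barrier, counted from the reactant at its lowest located minimum, by 2.5 kcal/mol.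

The structures can also stay fixed while the method changes. With the saddle point and the minima on both sides kept as optimised at B3LYP-D3(BJ)/def2-SVP, the barrier in electronic energy above the reactant at its lowest located minimum in the gas phase comes to 53.4 kcal/mol at B3LYP-D3(BJ)/def2-SVP, 53.9 kcal/mol at B3LYP/6-31G(d), 55.4 kcal/mol at M06-2X/6-311+G(d,p), 57.4 kcal/mol at ωB97X-D/def2-TZVP and 56.9 kcal/mol at ωB97M-V/def2-TZVP. The level of the geometry serves as the reference for three comparisons. First, set against B3LYP-D3(BJ)/def2-SVP, M06-2X/6-311+G(d,p)//B3LYP-D3(BJ)/def2-SVP raises the barrier, counted from the reactant at its lowest located minimum, by 2.0 kcal/mol, both in electronic energy in the gas phase. Second, set against B3LYP-D3(BJ)/def2-SVP, ωB97X-D/def2-TZVP//B3LYP-D3(BJ)/def2-SVP raises the barrier, counted from the reactant at its lowest located minimum, by 3.9 kcal/mol, both in electronic energy in the gas phase. Third, set against B3LYP-D3(BJ)/def2-SVP, B3LYP/6-31G(d)//B3LYP-D3(BJ)/def2-SVP moves the barrier, counted from the reactant at its lowest located minimum, by 0.5 kcal/mol, which counts as about the same, both in electronic energy in the gas phase.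

Last come the continuum media. Going from the gas phase to a conductor-like polarizable continuum model of acetonitrile at B3LYP-D3(BJ)/def2-SVP, in electronic energy, lowers the barrier, counted from the reactant at its lowest located minimum, by 2.7 kcal/mol, and going from the gas phase to the SMD (solvation model based on density) continuum model of acetonitrile at B3LYP-D3(BJ)/def2-SVP, in electronic energy, lowers the barrier, counted from the reactant at its lowest located minimum, by 1.5 kcal/mol. Going from the gas phase to a conductor-like polarizable continuum model of toluene at B3LYP-D3(BJ)/def2-SVP, in electronic energy, lowers the barrier, counted from the reactant at its lowest located minimum, by 1.4 kcal/mol, and going from the gas phase to the SMD (solvation model based on density) continuum model of toluene at B3LYP-D3(BJ)/def2-SVP, in electronic energy, moves the barrier, counted from the reactant at its lowest located minimum, by 0.1 kcal/mol, which counts as about the same.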